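In the reaction `C/[N+:5]([CH2-:1])=[CH:4]/C#N.C[CH:3]=[CH2:9]>>C[N:5]1[CH2:1][CH2:9][C@H:3](C)[C@@H:4]1C#N`, how far along its path does the saddle point lie, and does this step go with its class?

Let us start with the bonds that have to be made and broken. Two new bonds form: C4-C3 joins a carbon of one molecule to a carbon of the other, and C1-C9 does the same at the opposite end. No bond breaks outright, and C3-C9, the double bond of the alkene, drops to a single bond, as does the C4-N5 double bond.

As drawn, from left to right, this step is a 1,3-dipolar cycloaddition of an azomethine ylide to an alkene.

Now take the molecules one at a time and stay with what the drawing shows. The azomethine ylide `C/[N+:5]([CH2-:1])=[CH:4]/C#N` has N5 in the middle of its three reacting atoms. N5 carries the formal positive charge and also bears a methyl group. C1 is a methylene end with the formal negative charge and no substituent. C4 stands at the other end, drawn doubly bonded to N5, and it carries one hydrogen and the cyano group.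

The alkene `C[CH:3]=[CH2:9]` is propene. C9 is its unsubstituted methylene end, and C3 holds one hydrogen and a methyl group. Reading the new bonds against these groups, C1-C9 links the two unsubstituted methylene ends, and C4-C3 links the two carbons that bear substituents: the cyano group on one, the methyl group on the other.

The product `C[C@H:3]1[CH2:9][CH2:1][N:5](C)[C@H:4]1C#N` is a saturated five-membered ring of one nitrogen and four carbons, and it carries no formal charges. Going round it from N5 we meet C1, C9, C3 and C4, and then N5 again. N5 keeps its methyl group, C3 keeps its methyl group and C4 keeps its cyano group, so the two carbon substituents sit on neighbouring ring atoms, and C3 and C4 are both drawn as stereocentres.

The transition state on this path has the exo shape. The path was followed from that saddle point down to both ends, and the two forming bonds, C4-C3 and C1-C9, can be traced along it.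

At B3LYP-D3(BJ)/def2-SVP in the gas phase: electronic energies, counted from the complex of the two partners; a bond's progress is the share made of its change in Wiberg bond order between the path's two ends. 6.2 kcal/mol up to the saddle point, -50.4 kcal/mol from end to end of the path. The saddle point has C4-C3 at 2.62 Å (bond order 0.22) and C1-C9 at 2.26 Å (bond order 0.34). There the two forming bonds have come 27% of their way on the mean; in its class, 258 steps computed alike, the median is 27% and eight of ten lie between 20% and 30%: this step lies inside that span. Halved at the median of their reaction energies, -43.0 kcal/mol, these steps show a median of 26% at the saddle points of the more downhill half and of 27% in the other half: within a point of each other: in this class the two halves do not part; this step is of the more downhill half. Taken class by class, 87 classes computed alike: the classes' saddle points lie at a median of 27% in the third with the most downhill median reaction energies (-107.9 kcal/mol to -31.5 kcal/mol), 39% in the middle third, 51% in the third at the uphill end (-9.5 kcal/mol to +39.7 kcal/mol); this step's class, at -43.0 kcal/mol, belongs to the first third; for related steps textbooks know this direction, the more downhill the earlier the saddle point, as the Hammond postulate. On a next step of this step's class allow for 7 points to either side of the class's median: eight of ten or more of its steps lie within that.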